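Student: How close can somebody come to the barrier and the transition-state geometry of this cycloaddition from the drawn structures alone?

Let us begin with what the forecaster could see. It had the two drawn molecules, the drawn product, the bonds that change, the method and the medium. It had no energy, no length, no bond order and no charge from the calculation.

The structures themselves say this much: partner A is `[O-:5][N+:1]#[C:2]Cl`, which bears N1, C2 and O5, and partner B is `[CH2:8]=[CH:3]C(=O)Oc1ccccc1`, which bears C3 and C8. In partner A the chlorine stands on C2, and N1 lies between C2 and O5. In partner B the phenyl ester group stands on C3, while C8 is the methylene end of the double bond. C2-C3 forms and O5-C8 forms, so a ring closes, and the product `O=C(Oc1ccccc1)[C@@H:3]1[CH2:8][O:5][N:1]=[C:2]1Cl` holds a five-membered ring with the chlorine still on C2 and the ester group still on C3.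

From there the forecaster reasoned as follows. It thought of the step as a single cycloaddition of a dipole across an alkene. The forecaster judged that the chlorine on C2 would deactivate the dipole slightly, while the ester group on C3 should activate the alkene. From these two influences it expected a barrier of ordinary height for a cycloaddition of this kind. The forecaster assumed that the s-cis arrangement would change that barrier hardly at all. The forecaster argued that the carbon-carbon bond to the substituted C3 should be the more demanding of the two new bonds, so it should be the longer one at the transition state. The oxygen was expected to close more readily onto the free methylene end, so that contact should be the shorter one. The forecaster thought the step should release energy, and it expected an early transition state with both new contacts still long.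

Now to the geometry of the saddle point, where the reacting atoms form a ring of five atoms. The optimised structure has C2-C3 at 2.31 Å at the transition state. On this carbon-carbon distance, the forecast of 2.35 Å for C2-C3 is 0.04 Å longer than the calculated value and counts as a hit. The other contact appears as O5-C8 at 2.26 Å. The forecast of 2.20 Å for O5-C8 is 0.06 Å shorter than the calculated value and counts as a hit.

How far have the two bonds come at that point? A word on the bookkeeping is needed here: the charges are IAO charges and the bond orders are of Wiberg's kind, in the IAO basis, at B3LYP-D3(BJ)/def2-SVP. By that count, C2-C3 has made 24% of its change in bond order at the transition state, and O5-C8 has made 26% of its change in bond order. Concerning the position of the saddle point along the path, the blind forecast that the transition state would be early holds: the transition state is early.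

That leaves the height of the climb. For the convention, energies are given in electronic energy at ωB97M-V/def2-TZVP//B3LYP-D3(BJ)/def2-SVP in the gas phase, unless something else is named, and a barrier is counted from the complex of the two partners. The calculation finds a 12.6 kcal/mol barrier in electronic energy above the complex of the two partners at ωB97M-V/def2-TZVP//B3LYP-D3(BJ)/def2-SVP in the gas phase. For that quantity, the blind forecast of 14.5 kcal/mol for the barrier in electronic energy above the complex of the two partners at ωB97M-V/def2-TZVP//B3LYP-D3(BJ)/def2-SVP in the gas phase lies 1.9 kcal/mol over the calculated value and counts as a hit.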